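`C1CC1[N+:2](=[CH2:7])[O-:3].C[C:9](CO)=[CH2:4]`

Start with the ring of five atoms in which the bonds change, C7, N2, O3, C4 and C9, and keep your eye on them in this drawing: `C1CC1[N+:2](=[CH2:7])[O-:3].C[C:9](CO)=[CH2:4]>>C[C@:9]1(CO)[CH2:7][N:2](C2CC2)[O:3][CH2:4]1`. The step drawn here, read from left to right, is a 1,3-dipolar cycloaddition of a nitrone to an alkene. Partner A is `[CH2:7]=[N+:2]([O-:3])C1CC1`, which bears N2, O3 and C7, and partner B is `[CH2:4]=[C:9](C)CO`, which bears C4 and C9.

What has to happen? Two bonds form, C7-C9 and O3-C4, and you can see that a ring closes through N2. C7-N2 drops to a single bond, and C9-C4 drops to a single bond. N2-O3 is drawn single on both sides. Now look at what sits on these atoms. N2 bears a formal positive charge and the cyclopropyl ring, and O3 bears a formal negative charge. C7 and C4 are plain methylene ends, while C9 carries a methyl group and a hydroxymethyl group. That leaves you with some open questions. How far have the new bonds come at the transition state? Does charge pass from one partner to the other? What does it cost to bend each partner into shape? And how high is the climb?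

Go to the saddle point, which on this path is the exo one. How long are the forming bonds there? The optimised structure has C7-C9 at 2.10 Å and O3-C4 at 2.12 Å at the transition state. To go further you need one convention: bond orders are Wiberg bond orders in the IAO basis and charges are IAO charges, at B3LYP-D3(BJ)/def2-SVP. So how far has each bond come? C7-C9 has covered 45% of the way to its product bond order at the transition state, and O3-C4 has covered 40% of the way to its product bond order. The two forming bonds have made 42% of their change in bond order on average. And the bonds already present in the partners? At the same point the structure carries a C7-N2 bond order of 1.33, a C9-C4 bond order of 1.45 and an N2-O3 bond order of 1.21. Where does that place the saddle point between the two ends? The transition state is central. The path has a single stage.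

Which partner gives electrons? The computed charges show a net charge of 0.00 e on partner A at the transition state and a net charge of 0.00 e on partner B at the transition state.

Before you turn to energies, note the terms: unless the sentence names something else, read every energy as free energy (low modes after Grimme, 1 M) at ωB97M-V/def2-TZVP on geometries from B3LYP-D3(BJ)/def2-SVP in the gas phase and every barrier as measured from the complex of the two partners. What do the orbitals of the two partners say? In the calculation, the gap from the HOMO of partner A to the LUMO of partner B at B3LYP-D3(BJ)/def2-SVP, 6.4 eV, and the gap from the HOMO of partner B to the LUMO of partner A at B3LYP-D3(BJ)/def2-SVP, 6.2 eV, are about the same. Next, the bending. What does each partner pay? Here you find that the electronic distortion energy of partner B at B3LYP-D3(BJ)/def2-SVP in the gas phase, 14.1 kcal/mol, is smaller than that of partner A, 15.5 kcal/mol. How does that cost meet the attraction between the partners? The calculation finds that the 15.5 kcal/mol of electronic energy to distort partner A, the 14.1 kcal/mol of electronic energy to distort partner B and the electronic interaction energy of -19.2 kcal/mol between them add up to the barrier of 10.4 kcal/mol in electronic energy above the separated molecules at B3LYP-D3(BJ)/def2-SVP in the gas phase.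

So how high is the climb from the complex? The calculation gives a barrier that comes to 22.5 kcal/mol in free energy (low modes after Grimme, 1 M) above the complex of the two partners at ωB97M-V/def2-TZVP//B3LYP-D3(BJ)/def2-SVP in the gas phase. And where does the step end? Across the whole path you have a -18.4 kcal/mol reaction energy in free energy (low modes after Grimme, 1 M) between the minima at the two ends of the path at ωB97M-V/def2-TZVP//B3LYP-D3(BJ)/def2-SVP in the gas phase.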